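How much does the barrier of this step depend on the level of theory?

Let us start with the ring of atoms in which the bonds change, and with the reaction that creates it: `CC/[CH:4]=[N+:1](/C)[O-:3].C/[CH:8]=[N:5]/C>>CC[C@H:4]1[N:1](C)[O:3][C@@H:8](C)[N:5]1C`. At the saddle point, the reacting atoms C4, N1, O3, C8 and N5 form a ring of five atoms. The step drawn here, read from left to right, is a 1,3-dipolar cycloaddition of a nitrone to an imine.

Now read the two partners. In the nitrone, C4 carries an ethyl group and a double bond to N1. N1 carries a methyl group and a positive formal charge, and O3 carries the negative one. In the imine, C8 carries a methyl group and a double bond to N5, which has a methyl group of its own. Two bonds form, C4-N5 and O3-C8. C4-N1 drops to a single bond. N5-C8 drops to a single bond. The formal charges are gone from the product.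

The saddle point and the minima on both sides were optimised at B3LYP-D3(BJ)/def2-SVP, and each other level here is a single point on those geometries. This leaves three plain questions. How high is the barrier at the geometry's own level? What barrier does each single point give? What reaction energy goes with each one?

Unless the sentence names something else, read every energy as electronic energy at B3LYP-D3(BJ)/def2-SVP in the gas phase and every barrier as measured from the separated molecules. At the geometry's own level, the calculation has a barrier that comes to 9.4 kcal/mol in electronic energy above the separated molecules at B3LYP-D3(BJ)/def2-SVP in the gas phase. The step as a whole comes with a reaction energy of -21.9 kcal/mol in electronic energy between the separate, relaxed molecules of the two sides at B3LYP-D3(BJ)/def2-SVP in the gas phase.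

First comes the single point at B3LYP/def2-SVP. For the saddle point, this calculation yields a barrier that comes to 18.1 kcal/mol in electronic energy above the separated molecules at B3LYP/def2-SVP//B3LYP-D3(BJ)/def2-SVP in the gas phase. The two ends of the step are separated by a reaction energy of -14.3 kcal/mol in electronic energy between the separate, relaxed molecules of the two sides at B3LYP/def2-SVP//B3LYP-D3(BJ)/def2-SVP in the gas phase. In electronic energy in the gas phase, the change from B3LYP-D3(BJ)/def2-SVP to B3LYP/def2-SVP//B3LYP-D3(BJ)/def2-SVP raises the barrier, counted from the separated molecules, by 8.7 kcal/mol.

Then comes the single point with another basis set, B3LYP-D3(BJ)/6-31G(d). Here the saddle point lies at a barrier that comes to 9.6 kcal/mol in electronic energy above the separated molecules at B3LYP-D3(BJ)/6-31G(d)//B3LYP-D3(BJ)/def2-SVP in the gas phase. The step as a whole has a reaction energy of -21.8 kcal/mol in electronic energy between the separate, relaxed molecules of the two sides at B3LYP-D3(BJ)/6-31G(d)//B3LYP-D3(BJ)/def2-SVP in the gas phase. In electronic energy in the gas phase, the change from B3LYP-D3(BJ)/def2-SVP to B3LYP-D3(BJ)/6-31G(d)//B3LYP-D3(BJ)/def2-SVP moves the barrier, counted from the separated molecules, by 0.2 kcal/mol: the two values count as about the same.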